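The moving part in each molecule here is a single bond between rings, and the exam answer starts from that bond. The set is compound P, `CNC(=O)c1[nH]c2c(=O)n(C)[cH:9][c:4](-[c:6]3[cH:3]c(C(C)(C)O)cc[c:8]3[O:7]c3c(C)cc(F)cc3C)[c:1]2[cH:5]1`, compound Q, `CCC(C)(C)NC(=O)c1n[n:10](-[c:12]2ccc(Cl)cc2Cl)[c:15](-[n:18]2[c:16]([CH3:11])cc[c:17]2C)[c:13]1[CH3:14]`, and compound R, `CC[O:24][c:23]1ccc[cH:21][c:20]1-[c:19]1[cH:22]cc(-c2nc3ccc(F)cc3c(N[C@H](C)C(=O)O)c2C#N)c[c:25]1C`. In each the step is a biaryl-type turn through the plane. How do the barriers of these molecules rank? Geometries and energies come from OrbMol v2, a neural network potential. The answer takes each molecule in turn, reading the drawing first and the energies afterwards.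

In compound P, C4-C6 joins a benzene ring to the six-membered ring of a fused pair; that six-membered ring holds an amide carbonyl and a methyl group on its nitrogen, and its five-membered partner carries a second amide. Around C4-C6 of compound P, C1 belongs to a fused ring, C9 bears a hydrogen, C8 bears an ether oxygen and C3 bears a hydrogen. From O7 the chain runs on to another benzene ring, which holds methyl groups and a fluorine, and the benzene ring of C6 also carries a carbon with a hydroxyl group and methyl groups. In the flat form of compound P C1 lines up with C3, and C9 with C8. At the outset the twist of one ring against the other of compound P is about 45°, at the top 0°, at the finish about 45°. C8-O7 of compound P turns as well on the way. On the edge where C1 of compound P faces C3, the closest contact at the top is H5···H3 at 1.69 Å.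

In compound Q, N18-C15 joins a pyrrole, through its nitrogen, to a pyrazole, and both rings are five-membered. Next to the axis of compound Q, C17 bears a methyl group, C16 bears a methyl group, C13 bears a methyl group and N10 bears an aryl ring. That aryl ring holds chlorine atoms, and the pyrazole carries an amide with a branched alkyl group on its far side. At the top C16 of compound Q faces C13 and C17 faces N10. The twist of one ring against the other of compound Q goes from about 75° at the outset to 7° at the top and to about 70° at the finish. N10-C12 of compound Q turns as well on the way. On the edge where C16 of compound Q faces C13, the closest contact at the top is H11···H14 at 2.01 Å.

In compound R, C20-C19 joins benzene rings. Around C20-C19 of compound R, C21 bears a hydrogen, C23 bears an ether oxygen, C22 bears a hydrogen and C25 bears a methyl group. That oxygen, O24, belongs to an ethoxy group, and opposite C19 the ring carries a quinoline with a fluorine, a nitrile and an amino acid side chain. In the flat form of compound R C23 lines up with C22, and C21 with C25. The twist of one ring against the other of compound R goes from about 70° at the outset to 0° at the top and to about 70° at the finish. At the top, where C23 of compound R meets C22, O24···H22 is down to 1.91 Å. The molecules differ in more than the groups next to the axis.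

Each molecule passes from the start over its top to the finish, and the energies of these paths come next. The potential's training target was ωB97M-V/def2-TZVPD, which it reproduces approximately. All the values below stand on one common footing. The zero is the starting minimum, the scale gas-phase electronic energy. The calculation gives a 6.0 kcal/mol barrier for compound P. It then gives a climb of 15.2 kcal/mol to the saddle point for compound R and a barrier of 35.7 kcal/mol for compound Q. One starting conformer of each molecule was followed. The end of compound P lies at 0.0 kcal/mol against the start, which counts as level, and end minus start of compound R is 0.2 kcal/mol, too little to call one the lower. One saddle point was located for each molecule, and no further one was sought. The second minimum of compound Q sits 1.1 kcal/mol above the first. From the lowest barrier to the highest the order is compound P, compound R, compound Q.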